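`CO[c:2]1c(=O)o[cH:5][cH:1][cH:3]1.FC(F)(F)[C:4]#[CH:7]>>CO[C@@:2]12C(=O)O[C@@H:5]([CH:1]=[CH:3]1)[C:4](C(F)(F)F)=[CH:7]2`

`CO[c:2]1c(=O)o[cH:5][cH:1][cH:3]1.C[C:4]#[CH:7]>>CO[C@@:2]12C(=O)O[C@@H:5]([CH:1]=[CH:3]1)[C:4](C)=[CH:7]2`

The two reactions shown share their class: either one, taken from left to right as drawn, is a Diels-Alder reaction of a 2-pyrone with an alkyne.

The trifluoromethyl member and the methyl member start from the same pyrone, with a methoxy group on C2, the atom next to the ring carbonyl. The partner on the left-hand side is in both cases a terminal alkyne, with its triple bond between C4 and C7 and a hydrogen on C7. The right-hand side of each reaction holds a single bicyclic molecule: a ring of six carbons, bridged by the ester group.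

Reading the two sides against each other, two bonds form: C2-C7 forms, and C5-C4 forms. No bond breaks in the drawing. The remaining changes are changes of bond type. C3-C1 rises to a double bond. C2-C3 drops to a single bond, and C1-C5 drops to a single bond. C7-C4 is a triple bond on the left-hand side and a double bond on the right-hand side. C2 and C5 are the two bridgeheads of the product.

The one group that is changed is the group on C4: a trifluoromethyl group in the trifluoromethyl member, a methyl group in the methyl member. On the left-hand side it is attached directly to C4, an end of the triple bond. On the right-hand side it is attached to the same atom, now bonded to C5 and joined to C7 by the double bond. On both sides, then, it stands on an atom whose bonds change.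

Which member has the lower, that is the more negative, reaction energy is said only for differences above 1.0 kcal/mol; structures are not part of the comparison: reactants and products are those optimised at B3LYP-D3(BJ)/def2-SVP for both levels; either member's reaction energy is a difference between the separate, relaxed molecules of the two sides: right-hand side less left-hand side; the four reaction energies are electronic energies, computed for the gas phase.

Taken at B3LYP/def2-SVP, the reaction energy is -32.6 kcal/mol in the trifluoromethyl member's case and -24.7 kcal/mol in the methyl member's: a difference of 7.9 kcal/mol, and the trifluoromethyl member lies lower.

At B3LYP-D3(BJ)/def2-SVP the trifluoromethyl member shows a reaction energy of -41.0 kcal/mol, the methyl member one of -32.8 kcal/mol; the trifluoromethyl member's reaction energy is the lower of the two, by 8.2 kcal/mol.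

The methyl member's reaction energy less the trifluoromethyl member's equals the energy of an exchange on paper, in which the methyl member's reaction runs forwards and the trifluoromethyl member's backwards.

As the level changes, the trifluoromethyl member's reaction energy shifts by -8.4 kcal/mol, the methyl member's by -8.1 kcal/mol; the difference between the two changes by 0.3 kcal/mol, from +7.9 kcal/mol to +8.2 kcal/mol.

The count for this class covers 533 pairs built from 315 reactions: a pair's difference changes by a median of 1.1 kcal/mol, against 8.9 kcal/mol for a reaction energy alone, both as sizes; in eight pairs out of ten the change is 2.3 kcal/mol or less; a lower member is named at B3LYP/def2-SVP in 419 pairs; at B3LYP-D3(BJ)/def2-SVP that member stays lower in 364, gives way in 4, and the call is too close in 51; that count includes this pair.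

Looking ahead to the next pair of this class, the difference at B3LYP-D3(BJ)/def2-SVP can be put equal to the one at B3LYP/def2-SVP, a rule that is off by 2.3 kcal/mol or less eight times out of ten; the lower member stays the lower in 364 of 419 pairs that can be ranked; single reaction energies are shifted at least twice as much, 8.9 kcal/mol against 1.1 kcal/mol in the median; the 2.3 kcal/mol reflects how the differences scatter, not how accurate either level is.

In this pair the difference changes by 0.3 kcal/mol, within the rule's 2.3 kcal/mol; the ranking is the same both times: the trifluoromethyl member lies lower at B3LYP/def2-SVP and at B3LYP-D3(BJ)/def2-SVP.

How often such an estimate holds was counted on some computed cases of the class; for further cases it may hold less often.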